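In `Cl[C:4]#[N+:1][N-:7]c1ccccc1` a chlorine atom sits on C4 and a phenyl group on N7; C4 is triply bonded to N1, N1 is singly bonded to N7, and the formal charges are positive on N1 and negative on N7. In `C[C:8]#[C:9]C(F)(F)F` a methyl group sits on C8 and a trifluoromethyl group on C9, and a triple bond joins these two carbons, neither of which carries hydrogen. The step is drawn as `Cl[C:4]#[N+:1][N-:7]c1ccccc1.C[C:8]#[C:9]C(F)(F)F>>C[c:8]1[c:4](Cl)[n:1][n:7](-c2ccccc2)[c:9]1C(F)(F)F`. The step drawn here, read from left to right, is a 1,3-dipolar cycloaddition of a nitrile imine to an alkyne. The nitrile imine has C4 and N7 as its two ends and N1 as its middle atom, which bears no substituent and receives no new bond. Two bonds form: C4-C8 joins the chlorine-bearing carbon to the methyl-bearing carbon of the alkyne, and N7-C9 joins the phenyl-bearing nitrogen to the trifluoromethyl-bearing carbon. In a Kekulé drawing of the product, C4-N1 and C8-C9 are each a double bond where the reactants have a triple bond. The product `C[c:8]1[c:4](Cl)[n:1][n:7](-c2ccccc2)[c:9]1C(F)(F)F` is a neutral pyrazole, and its new five-membered ring consists of C4, N1, N7, C9 and C8, with the formal charges of the nitrile imine gone.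

Geometries from B3LYP-D3(BJ)/def2-SVP; on them electronic energies in the gas phase, barriers from the complex of the two partners. This step's barrier is 6.3 kcal/mol at B3LYP-D3(BJ)/def2-SVP and 7.4 kcal/mol at B3LYP-D3(BJ)/def2-TZVP: it moves by +1.1 kcal/mol. Computed alike, 121 steps of its class show a median move of +0.8 kcal/mol; eight of ten of those steps lie between 0.0 kcal/mol and +1.2 kcal/mol: this step lies inside that span. On a next step computed alike the B3LYP-D3(BJ)/def2-SVP barrier and the class's median together estimate the barrier that B3LYP-D3(BJ)/def2-TZVP would give, allowance 0.8 kcal/mol: no fewer than eight of ten counted steps lay within the allowance. Before anything is added, this step's two barriers stand 1.1 kcal/mol apart; with the median added the sum reads 7.1 kcal/mol and misses by 0.3 kcal/mol: within the allowance. This step belongs to the 121 steps counted.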